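`C[CH3:5].[H]/N=[C-:6]/[NH+:1]=[N:9]\[H]`

Which bonds have to be made and broken among C5, C6, N9 and H5, and what becomes of N1-N9, in `C[CH3:5].[H]/N=[C-:6]/[NH+:1]=[N:9]\[H]>>[H]/N=[C:6](/[NH:1][NH2:9])[CH2:5]C`? The class of this step gathers steps that start from two molecules, drawn from a public data set and recomputed at one level, in each of which, as here, a carbon-carbon bond forms, a hydrogen-nitrogen bond forms, a carbon-hydrogen bond breaks and a nitrogen-nitrogen double bond becomes a single bond. The class takes in which changing bonds share an atom and leaves out all else in a structure; in size the members go up to 9 non-hydrogen atoms.

What is the molecule that gives up a hydrogen? It is ethane: two carbons joined by a single bond, each bearing three hydrogens. C5 is one of these carbons, H5 is one of its three hydrogens, and the other carbon is a methyl group on C5.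

What is its partner? It is an open chain of four non-hydrogen atoms, running from an unlabelled nitrogen through C6 and N1 to N9. The unlabelled nitrogen bears one hydrogen and is double-bonded to C6. C6 bears no hydrogen and carries a formal negative charge. N1 bears one hydrogen, carries a formal positive charge and is double-bonded to N9. N9 ends the chain and bears one hydrogen.

Which changes link the two molecules? C5-H5 breaks. C5-C6 forms between the ethane carbon and the negatively charged chain carbon. N9-H5 forms at the end of the chain, and N1 lies between C6 and N9. N1-N9 drops to a single bond.

What is new in the product? It is one molecule with an ethyl group on C6 and two hydrogens on N9, and no atom in it carries a formal charge.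

One level throughout, B3LYP-D3(BJ)/def2-SVP, geometries and harmonic frequencies included; 298.15 K, ideal gases at 1 atm each; in this class two molecules meet at the saddle point; each barrier is taken from the separated molecules. Zero-point energy, thermal enthalpy and entropy all change on the way up; the first two changes, and minus the temperature times the third, make the electronic barrier a free energy of activation. This step has an electronic barrier of 19.4 kcal/mol; in free energy it stands at 28.5 kcal/mol: a correction of +9.1 kcal/mol. Two molecules become one unit at the saddle point, so free motion turns into vibration: the entropy term alone comes to +11.0 kcal/mol. 36 of this class's steps give a median correction of +9.2 kcal/mol; their middle four fifths span +8.4 kcal/mol to +10.7 kcal/mol; the step told here lies inside that range. To estimate a further step of this class, add 9.2 kcal/mol to its electronic barrier and expect to be within 1.5 kcal/mol, as for at least four in five counted steps. On this step the rule predicts 28.6 kcal/mol, the calculation finds 28.5 kcal/mol, 0.1 kcal/mol away, inside the margin.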